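The diene `C[C:3]([CH:9]=[CH2:2])=[CH2:8]` carries a methyl group on C3, an inner carbon of the four-carbon chain; its two ends are the methylene carbons C2 and C8, and C8 is the one joined directly to C3. The other molecule, `O=C1CC[CH:5]=[C:1]1Br`, is a five-membered ring ketone whose ring double bond C1-C5 stands next to the carbonyl group. C1 bears the bromine atom and is bonded to the carbonyl carbon, while C5 bears a hydrogen atom and is bonded to a ring methylene group.

The two ends of the diene can meet the two carbons of that double bond in two ways. In the para pairing the new bonds are C2-C1 and C8-C5, as in `C[C:3]([CH:9]=[CH2:2])=[CH2:8].O=C1CC[CH:5]=[C:1]1Br>>C[C:3]1=[CH:9][CH2:2][C@:1]2(Br)C(=O)CC[C@@H:5]2[CH2:8]1`. In the meta pairing the new bonds are C2-C5 and C8-C1, as in `C[C:3]([CH:9]=[CH2:2])=[CH2:8].O=C1CC[CH:5]=[C:1]1Br>>C[C:3]1=[CH:9][CH2:2][C@H:5]2CCC(=O)[C@@:1]2(Br)[CH2:8]1`. Each pairing exists in an endo and an exo form, which gives four paths: exo para, endo meta, exo meta and endo para. In every one of them the reacting atoms form a ring of six atoms at the transition state, C9-C3 rises to a double bond while C1-C5, C2-C9 and C3-C8 drop to single bonds, and the product is a bicyclic bromo ketone with the bromine atom on a ring-fusion carbon.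

From the structures alone, the forecaster reasoned that the methyl group on C3 would make C8 the more reactive end of the diene. It reasoned that C5 would be the carbon of the ketone most open to attack. The forecaster argued that the para pairing should therefore be the better match, and that the meta pairing should suffer further from joining C8 to the bromine-bearing C1. Within each pairing the endo form was expected to have the smaller barrier, since the carbonyl group would then interact with the diene and the bromine atom would be kept away from it. The forecaster judged that the choice of pairing would count for more than the choice between endo and exo.

For the energies a convention is needed: unless something else is named, an energy here is an electronic energy at ωB97M-V/def2-TZVP on geometries from B3LYP-D3(BJ)/def2-SVP in the gas phase, and a barrier is counted from the separated molecules. On the ranking of the four barriers, the blind forecast that the barriers would rise in the order the endo para path, the exo para path, the endo meta path and the exo meta path does not hold: in rising order of the barrier in electronic energy above the separated molecules at ωB97M-V/def2-TZVP//B3LYP-D3(BJ)/def2-SVP in the gas phase: the endo para path, 19.8 kcal/mol, and the endo meta path, 19.9 kcal/mol, about the same; the exo para path, 21.6 kcal/mol, and the exo meta path, 21.9 kcal/mol, about the same.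

The geometries of the four saddle points come next, and a definition stands in front of them: by bond order is meant the Wiberg bond order in the IAO basis, by charge the IAO charge, at B3LYP-D3(BJ)/def2-SVP. The optimised exo para structure has C2-C1 at 2.49 Å and C8-C5 at 2.07 Å at the transition state of the exo para path, and at the transition state of the exo para path, C2-C1 is less advanced than C8-C5. In the endo meta structure, C2-C5 at the transition state of the endo meta path, 2.06 Å, is shorter than C8-C1, 2.48 Å. Its exo counterpart shows C2-C5 at 2.10 Å and C8-C1 at 2.42 Å at the transition state of the exo meta path, and at the transition state of the exo meta path, C2-C5 is further along than C8-C1. For the endo para structure, C2-C1 at the transition state of the endo para path, 2.53 Å, is longer than C8-C5, 2.03 Å. As to the position along the reaction coordinate, the transition state is early in all four paths.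

What remains is the size of the gaps between the barriers. Between the two exo forms and the endo para reference the calculation finds that the barrier in electronic energy above the separated molecules at ωB97M-V/def2-TZVP//B3LYP-D3(BJ)/def2-SVP in the gas phase of the exo para path lies 1.8 kcal/mol above that of the endo para path, and that the barrier in electronic energy above the separated molecules at ωB97M-V/def2-TZVP//B3LYP-D3(BJ)/def2-SVP in the gas phase of the exo meta path lies 2.1 kcal/mol above that of the endo para path. For the two endo forms, the barrier in electronic energy above the separated molecules at ωB97M-V/def2-TZVP//B3LYP-D3(BJ)/def2-SVP in the gas phase of the endo meta path and that of the endo para path lie 0.1 kcal/mol apart, which counts as about the same. The products offer a further comparison, in rising order of the reaction energy in electronic energy between the separate, relaxed molecules of the two sides at ωB97M-V/def2-TZVP//B3LYP-D3(BJ)/def2-SVP in the gas phase: the endo meta path, -45.2 kcal/mol, and the exo meta path, -45.2 kcal/mol, and the endo para path, -45.0 kcal/mol, and the exo para path, -45.0 kcal/mol, about the same. On the question of regiochemistry, the endo para path and the endo meta path lie too close to name a winner.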